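Student: How high is the barrier when these two molecules close a ring, and what does the transition state look like?

Tutor: Let me start with what a forecaster who saw only the structures thought of at once. The forecaster pictured a dipole adding across a triple bond in a single transition state, with both new bonds being made there but unevenly. The forecaster reasoned that the carbon end of the diazo group, with its methyl and phenyl groups, would be the nucleophilic end. It thought the cyano group would pull on the alkyne and that the carbon bearing hydrogen would be the electrophilic site. The carbon-carbon contact should therefore be fairly close at the transition state, while the nitrogen-carbon contact was expected to be still distant, since the forecaster judged the terminal nitrogen the weaker nucleophile. For the barrier, the forecaster argued that the cyano group and the nucleophilic carbon would keep the electronic cost down. Against that, it reasoned that making a quaternary carbon and joining two molecules into one would add to the free energy. With both contacts still distant and the alkyne hardly bent, the transition state should look like the starting molecules.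

Now the names, and then the calculation. Here partner A is `C[C:9](=[N+:4]=[N-:7])c1ccccc1`, which bears N4, N7 and C9, and partner B is `[CH:5]#[C:3]C#N`, which bears C3 and C5. As drawn, C9-C5 forms and N7-C3 forms, and the product `C[C@]1(c2ccccc2)C=C(C#N)N=N1` holds a ring of five atoms.

Take the geometry of the saddle point to begin with. The carbon-carbon contact appears in the optimised structure as C9-C5 at 2.14 Å at the transition state. The forecast of 2.25 Å for C9-C5 was 0.11 Å too long, which counts as a hit. The other contact of the ring is found as N7-C3 at 2.45 Å. On that nitrogen-carbon distance, the forecast of 2.70 Å for N7-C3 was 0.25 Å too long.

How far have the two bonds come? A word on the measure is needed here: bond orders are Wiberg bond orders in the IAO basis and charges are IAO charges, at B3LYP-D3(BJ)/def2-SVP. By that measure C9-C5 stands at 34% of its change in bond order at the transition state, and N7-C3 stands at 18% of its change in bond order. The mean is also available: on average the two forming bonds stand at 26% of their change in bond order. As to where the saddle point lies on the path, the blind forecast that the transition state would be early holds: this is an early transition state.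

That leaves your question about the height. The convention for the energies is this: the level is ωB97M-V/def2-TZVP//B3LYP-D3(BJ)/def2-SVP in the gas phase and the energies are given in free energy (harmonic, 1 M), unless something else is named; a barrier is counted from the separated molecules. Splitting the electronic barrier into its parts, the calculation finds that the electronic distortion energy of partner A at B3LYP-D3(BJ)/def2-SVP in the gas phase, 14.8 kcal/mol, is larger than that of partner B, 9.0 kcal/mol. Set against these costs is an electronic interaction energy of -17.0 kcal/mol between the two distorted partners at the transition state at B3LYP-D3(BJ)/def2-SVP in the gas phase. The climb itself is a barrier in free energy (harmonic, 1 M) above the separated molecules at ωB97M-V/def2-TZVP//B3LYP-D3(BJ)/def2-SVP in the gas phase that comes to 19.4 kcal/mol. The blind forecast of 19.0 kcal/mol for the barrier in free energy (harmonic, 1 M) above the separated molecules at ωB97M-V/def2-TZVP//B3LYP-D3(BJ)/def2-SVP in the gas phase was 0.4 kcal/mol too low, which counts as a hit.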